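`c1cc([C@@H:7]2[CH:8]=[CH:6][CH2:1][N:4]=[N:2]2)co1>>c1cc(/[CH:7]=[CH:8]\[CH:6]=[CH2:1])co1.[N:2]#[N:4]`

`Brc1ccc([C@H:7]2[CH:8]=[CH:6][CH2:1][N:4]=[N:2]2)cc1>>Brc1ccc(/[CH:7]=[CH:8]\[CH:6]=[CH2:1])cc1.[N:4]#[N:2]`

One class holds both reactions shown: taken from left to right as drawn, either one is a retro-Diels-Alder loss of dinitrogen from a 3,6-dihydropyridazine to a diene.

One change between the two structures: the 3-furyl member has a 3-furyl group where the 4-bromophenyl member has a 4-bromophenyl group. The rest of the drawing is common to both, so one account will do for my notes.

Left-hand side of each reaction: a single molecule, built on a six-membered ring of four carbons and two nitrogens. Reading round that ring from the carbon with the group: C7, C8, C6, C1, N4, N2, and back to C7. C8-C6 and N4-N2 are drawn as double bonds, and C1 is a methylene.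

Right-hand side of each: two molecules, an open-chain diene and dinitrogen.

Two bonds break, C7-N2 and C1-N4, and the ring is gone with them. C7-C8 rises to a double bond, and so does C6-C1. C8-C6 drops to a single bond. N4-N2 is a triple bond on the right.

Now the group. On the left it sits directly on C7, the carbon end of the broken C7-N2 bond. On the right it is on that same atom, now a terminal carbon of the diene, at the C7-C8 double bond; C1 is the methylene end of the chain.

Neither the kind of energy nor the level changes: each number is an electronic reaction energy at B3LYP-D3(BJ)/def2-SVP; reaction energies are ranked with their signs, the more negative being the lower, and not ranked at 1.0 kcal/mol or less apart; in the solvent model no structure is relaxed again: reactants and products stand as optimised in the gas phase; both reaction energies are defined alike: the difference between the separate, relaxed molecules of the two sides, with the left-hand side subtracted.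

In the gas phase the reaction energy of the 3-furyl member is -36.5 kcal/mol and that of the 4-bromophenyl member -35.0 kcal/mol, so that the 3-furyl member lies 1.5 kcal/mol lower.

In a conductor-like polarizable continuum model of toluene, -35.1 kcal/mol is computed as the reaction energy of the 3-furyl member, -33.5 kcal/mol as that of the 4-bromophenyl member; the difference comes to 1.6 kcal/mol, and the lower value belongs to the 3-furyl member.

The 4-bromophenyl member's reaction energy less the 3-furyl member's equals the energy of an exchange on paper, in which the 4-bromophenyl member's reaction runs forwards and the 3-furyl member's backwards.

Putting the conductor-like model of toluene in place of the gas phase shifts the 3-furyl member's reaction energy by +1.4 kcal/mol and the 4-bromophenyl member's by +1.5 kcal/mol; the difference reads +1.5 kcal/mol in the gas phase and +1.6 kcal/mol in the conductor-like model of toluene and so changes by 0.1 kcal/mol.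

The count for this class covers 315 pairs built from 253 reactions: a pair's difference changes by a median of 0.2 kcal/mol, against 1.7 kcal/mol for a reaction energy alone, both as sizes; in eight pairs out of ten the change is 0.4 kcal/mol or less; ranking is possible in the gas phase for 240 pairs: in the conductor-like model of toluene the ranking comes out the same in 233, opposite in none, too close to call in 7; that count includes this pair.

On a further pair from this class, no correction is applied: the difference in the gas phase is taken over in the conductor-like model of toluene, and eight times out of ten that misses by 0.4 kcal/mol or less; in 233 of the 240 ranked pairs the lower member stays the same; the 0.2 kcal/mol of a difference compares with 1.7 kcal/mol for a reaction energy on its own: at least double; agreement between the two settings is counted; the accuracy of the continuum model is a separate matter.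

Held against that rule, this pair's difference changes by 0.1 kcal/mol, within the rule's 0.4 kcal/mol; the ranking is the same both times: the 3-furyl member lies lower in the gas phase and in the conductor-like model of toluene.

How often such an estimate holds was counted on some computed cases of the class; for further cases it may hold less often.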